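We begin at the reactant end of the path, with both partners on the board and every bond as drawn: `C[N-:7][N+:2]#[C:5]C(F)(F)F.C/[CH:8]=[CH:4]/C1CCC1>>C[N:7]1[N:2]=[C:5](C(F)(F)F)[C@H:8](C)[C@H:4]1C1CCC1`. Let us take the left side slowly. In the first partner, `C[N-:7][N+:2]#[C:5]C(F)(F)F`, N7 bears a methyl group and the formal negative charge, and N2 bears the formal positive charge. N2 is joined to N7 by a single bond and to C5 by a triple bond, and C5 carries the trifluoromethyl group. The second partner, `C/[CH:8]=[CH:4]/C1CCC1`, is an alkene with its double bond between C8 and C4: C8 carries a methyl group, and C4 carries a cyclobutane ring.

The step drawn here, read from left to right, is a 1,3-dipolar cycloaddition of a nitrile imine to an alkene.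

Now the right side. Two bonds form, C5-C8 and N7-C4. With them, N7, N2, C5, C8 and C4 close a ring of five atoms in the drawn product. C8-C4 drops to a single bond. C5-N2 is drawn as a triple bond on the left and as a double bond on the right, and the two formal charges of the first partner are gone from the drawing. The trifluoromethyl group stays on C5, the methyl group on C8 and the cyclobutane ring on C4.

What the drawing leaves open we ask of the path, and we walk it from left to right. First we fix our terms. Here the level is B3LYP-D3(BJ)/def2-SVP in the gas phase, energies are told in electronic energy and a barrier is measured from the complex of the two partners, save where something else is named. By bond order is meant the Wiberg bond order in the IAO basis, by charge the IAO charge.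

Where on our walk does the transition state lie? The transition state lies at 23% of the stretch of the path in which the bonds change. Our eyes go to C5 and C8, and to N7 and C4. Once 23% of the stretch of the path in which the bonds change lies behind, the electronic energy at B3LYP-D3(BJ)/def2-SVP in the gas phase has come to 9.0 kcal/mol above the complex of the two partners; C5-C8 measures 2.26 Å (bond order 0.25), N7-C4 measures 2.62 Å (0.15).

How high is that climb? The climb comes out as a barrier of 9.0 kcal/mol in electronic energy above the complex of the two partners at B3LYP-D3(BJ)/def2-SVP in the gas phase, with a barrier of 11.4 kcal/mol in electronic energy above the complex of the two partners at ωB97M-V/def2-TZVP//B3LYP-D3(BJ)/def2-SVP in the gas phase beside it.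

How far have the two forming bonds come at the transition state? At the transition state the two forming bonds stand, on average, at 20% of their change in bond order; under 40% counts as early and over 60% as late, so it is early; the per cent of the stretch measures something else, the place on the way. The path runs in one stage.

Do C5-C8 and N7-C4 change together or one after the other? Along the path C5-C8 changes before N7-C4. And where along the stretch does each bond stand at the midpoint of its change? C5-C8 reaches half of its change at 37% of the stretch of the path in which the bonds change, and N7-C4 reaches half of its change at 57% of that stretch.

Then we turn to N7 and C4 once more, and to C5 and C8. Once 98% of the stretch of the path in which the bonds change lies behind, the electronic energy at B3LYP-D3(BJ)/def2-SVP in the gas phase has come to 41.5 kcal/mol below the complex of the two partners; C5-C8 measures 1.52 Å (bond order 0.97), N7-C4 measures 1.65 Å (0.87).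

At 98% of that stretch the path is not yet at its end: the energy there lies 21.6 kcal/mol above the minimum at the product end of the path. The calculation gives a reaction energy that comes to -63.1 kcal/mol in electronic energy between the minima at the two ends of the path at B3LYP-D3(BJ)/def2-SVP in the gas phase.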